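`C=[C:7]=[O:1].O=[C:9]=[CH:8]Cl`

How high is the barrier when these two ketenes combine, and what does the transition state look like?

The forecaster reasoned that the chlorine-bearing carbon C8 would attack the central carbon C7 of the other ketene. The step drawn here, read from left to right, is a [2+2] cycloaddition of two ketenes to a 4-alkylidene beta-lactone (the diketene type). Partner A is `C=[C:7]=[O:1]`, which bears O1 and C7, and partner B is `O=[C:9]=[CH:8]Cl`, which bears C8 and C9.

Let us read the drawings with care. In partner A, C7 carries a double bond to O1 and another to the methylene end. In partner B, C9 carries a double bond to its own oxygen and another to C8, and C8 bears the chlorine. Two bonds form, C8-C7 and C9-O1. C8-C9 and C7-O1 each drop to a single bond, and the methylene end keeps its double bond to C7. The product is drawn with a four-membered ring.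

Now follow the forecaster's reasoning further. It expected O1 to swing in on C9 only after the C8-C7 bond had advanced, so that C9-O1 would lag at the transition state. The chlorine on C8 should dampen the attack of that carbon, and it should also make C9 a better acceptor for O1. The forecaster concluded that these effects would roughly offset. A barrier like that of the same addition without chlorine would be expected, with a free-energy cost on top for bringing two small molecules together. The forecaster judged that both forming bonds should stay long at the transition state, and that the ring should still be open. The transition state should therefore be early.

Now for the calculation, beginning with the height of the climb. Unless something else is named, an energy here is a free energy (harmonic, 1 M) at ωB97M-V/def2-TZVP on geometries from B3LYP-D3(BJ)/def2-SVP in the gas phase, and a barrier is counted from the separated molecules. Here the calculation gives a barrier in free energy (harmonic, 1 M) above the separated molecules at ωB97M-V/def2-TZVP//B3LYP-D3(BJ)/def2-SVP in the gas phase that comes to 30.6 kcal/mol. The blind forecast of 28.0 kcal/mol for the barrier in free energy (harmonic, 1 M) above the separated molecules at ωB97M-V/def2-TZVP//B3LYP-D3(BJ)/def2-SVP in the gas phase was 2.6 kcal/mol too low. Over the whole step it has a reaction energy of -15.5 kcal/mol in free energy (harmonic, 1 M) between the separate, relaxed molecules of the two sides at ωB97M-V/def2-TZVP//B3LYP-D3(BJ)/def2-SVP in the gas phase.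

Next comes the geometry. The product end of the path has C8-C7 at 1.51 Å at the product end of the path, and the optimised transition state has C8-C7 at 1.84 Å at the transition state. The forecast of 2.10 Å for C8-C7 was 0.26 Å too long. The carbon-oxygen bond that closes the ring comes out with C9-O1 at 1.39 Å at the product end of the path and C9-O1 at 2.36 Å at the transition state. The forecast of 2.45 Å for C9-O1 was 0.09 Å too long, which counts as a hit.

Now the electrons. Bond orders are Wiberg bond orders in the IAO basis and charges are IAO charges, at B3LYP-D3(BJ)/def2-SVP. Look at the frontier orbitals of the pair: the gap from the HOMO of partner B to the LUMO of partner A at B3LYP-D3(BJ)/def2-SVP, 5.4 eV, is larger than the gap from the HOMO of partner A to the LUMO of partner B at B3LYP-D3(BJ)/def2-SVP, 4.6 eV. Between the two molecules, partner A has taken up 0.33 e of charge at the transition state, and partner B has given up 0.33 e of charge at the transition state. Atom by atom, partner A shows O1 with a charge of -0.29 e at the reactant end of the path and then O1 with a charge of -0.47 e at the transition state. Its central carbon appears as C7 with a charge of 0.43 e at the reactant end of the path and then C7 with a charge of 0.32 e at the transition state. In partner B we meet C8 with a charge of -0.38 e at the reactant end of the path and then C8 with a charge of -0.25 e at the transition state. The carbonyl carbon of that molecule reads as C9 with a charge of 0.43 e at the reactant end of the path and then C9 with a charge of 0.53 e at the transition state.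

Last, the bonds themselves. The bond order of C8-C7 at the transition state, 0.50, is larger than that of C9-O1, 0.14. For the two bonds drawn double on the left, the optimised structure shows a C8-C9 bond order of 1.28 at the transition state and a C7-O1 bond order of 1.55. As for the course of the path, the path runs in one stage. Counted as progress, C8-C7 has covered 50% of the way to its product bond order at the transition state, and C9-O1 has covered 14% of the way to its product bond order. On average the two forming bonds stand at 32% of their change in bond order. The blind forecast that the transition state would be early holds: the transition state is early.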